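Which bonds have to be made and broken in `C=C[C:2]#[N+:8][O-:4].C[C:5]1=[CH:9]CCCC1=O>>C=C[C:2]1=[N:8][O:4][C@@:5]2(C)C(=O)CCC[C@@H:9]12`?

As drawn, from left to right, this step is a 1,3-dipolar cycloaddition of a nitrile oxide to an alkene.

Two bonds have to be made: C2-C9 and O4-C5. No bond breaks outright. C2-N8 drops from a triple to a double bond, and C9-C5 drops to a single bond. N8-O4 is drawn as a single bond on both sides of the arrow.

What are the two molecules? On the left stands `C=C[C:2]#[N+:8][O-:4]`, the nitrile oxide. Its chain runs C2, N8, O4: C2 carries a vinyl group, N8 carries the formal positive charge and O4 the formal negative charge. The vinyl group is drawn unchanged on the right of the arrow. The partner, `C[C:5]1=[CH:9]CCCC1=O`, is a six-membered ring ketone, and its ring double bond joins C5 and C9.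

What stands on these two atoms? C5 carries a methyl group and is bonded to the carbonyl carbon of the ring. C9 carries one hydrogen and is bonded to a ring methylene group. Which end meets which? As drawn, C2 bonds to C9, the end with the hydrogen, and O4 bonds to C5, the end with the methyl group.

The product, `C=C[C:2]1=[N:8][O:4][C@@:5]2(C)C(=O)CCC[C@@H:9]12`, holds a new five-membered ring of C2, N8, O4, C5 and C9, fused to the six-membered ring along C5-C9, and it carries no formal charges. C2 now bears C9 as well as the vinyl group and its double bond to N8. C5 bears O4 as well as its methyl group and the carbonyl carbon, and C9 bears C2 as well as its hydrogen.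

In this class two molecules meet at the saddle point; level, geometries and harmonic frequencies: B3LYP-D3(BJ)/def2-SVP, gas phase; both barriers count from the separated molecules.

Added here is the change in zero-point energy, the energy that a molecule's vibrations keep even at absolute zero.

In electronic energy 8.7 kcal/mol, with zero-point energy 9.5 kcal/mol: this reaction's correction comes to +0.8 kcal/mol.

1,460 reactions of the class are counted: their median correction is +0.8 kcal/mol, and four of five run from +0.2 kcal/mol to +1.2 kcal/mol.

What to try on a further reaction of the class: add 0.8 kcal/mol, allow a margin of 0.6 kcal/mol; at least four cases in five stayed inside that.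

For this reaction the sum is 9.5 kcal/mol, the computed barrier 9.5 kcal/mol: a gap of 0.0 kcal/mol, inside the margin.

How often such an estimate holds was counted on some computed cases of the class; for further cases it may hold less often.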